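Bonds to make in `[BH3-:9][NH3+:6].c1ccc([C:1](C2CC2)=[O:3])cc1>>[BH2:9][NH2:6].c1ccc([C@@H:1](C2CC2)[OH:3])cc1`: H6-O3 and H9-C1. Bonds to break: H6-N6 and B9-H9. The step drawn here, read from left to right, is a transfer of two hydrogens from an amine borane to a carbonyl group.

Reading the drawing comes next. The amine borane `[BH3-:9][NH3+:6]` has three hydrogens on N6 and three on B9, with a formal plus on N6 and a formal minus on B9. Of these six hydrogens, two move: H6 from N6 and H9 from B9. The carbonyl compound `[O:3]=[C:1](c1ccccc1)C1CC1` has C1 joined to O3, to a phenyl ring and to a three-membered ring. H9 goes to C1 and H6 goes to O3, and C1-O3 drops to a single bond. On the right stand `[BH2:9][NH2:6]`, with two hydrogens left on each of N6 and B9 and no formal charges, and the alcohol `[OH:3][C@@H:1](c1ccccc1)C1CC1`, where C1 carries the former H9 and O3 carries the former H6.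

What the drawing leaves open is how these changes are spread along the path and what they cost in energy. Time to fix the ground rules for the numbers. Note to self: what follows is electronic energy at B3LYP-D3(BJ)/def2-SVP in the gas phase wherever nothing else is named, with each barrier counted from the complex of the two partners. Also, the bond orders are of Wiberg's kind, in the IAO basis and the charges are IAO charges.

The atoms to watch are H9, on its way from B9 to C1, and H6, on its way from N6 to O3. In the calculation, at 26% of the stretch of the path in which the bonds change the electronic energy at B3LYP-D3(BJ)/def2-SVP in the gas phase is 13.1 kcal/mol above the complex of the two partners, with H6-O3 at 1.51 Å (bond order 0.17), H9-C1 at 1.69 Å (0.17), H6-N6 at 1.06 Å (0.73), B9-H9 at 1.24 Å (0.77).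

Where does the transition state lie on this stretch? The transition state lies at 39% of the stretch of the path in which the bonds change. And how far have the bond changes come there? Judged by how far the bond changes have come at the transition state, 40% on average (under 40% early, over 60% late), the transition state is central; the per cent of the stretch says where it lies on the way, which is another measure. How high is that saddle point? The climb comes out as a 16.2 kcal/mol barrier in electronic energy above the complex of the two partners at B3LYP-D3(BJ)/def2-SVP in the gas phase. Beside it stands a 19.3 kcal/mol barrier in electronic energy above the complex of the two partners at ωB97M-V/def2-TZVP//B3LYP-D3(BJ)/def2-SVP in the gas phase.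

Do H6-O3 and H6-N6 change together, or one after the other? Along the path H6-O3 and H6-N6 change together. Along the path the bonds change in one stage. Where along the stretch does each of these two pass the midpoint of its change? H6-O3 reaches half of its change at 43% of the stretch of the path in which the bonds change, and H6-N6 reaches half of its change at 44% of that stretch. How do the same two compare at the transition state? H6-O3 and H6-N6 are about equally far along at the transition state. And the pair at H9, B9-H9 and H9-C1? At the transition state, B9-H9 and H9-C1 are about equally far along.

The lengths to read next are H6-N6 and B9-H9, the two bonds that have to break. At 75% of the stretch of the path in which the bonds change the electronic energy at B3LYP-D3(BJ)/def2-SVP in the gas phase is 0.9 kcal/mol above the complex of the two partners, with H6-O3 at 0.98 Å (bond order 0.77), H9-C1 at 1.12 Å (0.81), H6-N6 at 1.80 Å (0.11), B9-H9 at 1.72 Å (0.12). The point at 75% of that stretch is not the path's end: its energy stands 9.6 kcal/mol above the minimum at the product end of the path. The calculation gives a reaction energy of -8.7 kcal/mol in electronic energy between the minima at the two ends of the path at B3LYP-D3(BJ)/def2-SVP in the gas phase.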